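Start with the drawing: `C/[N+:6]([CH2-:9])=[CH:2]/C#N.CO/[CH:3]=[CH:8]/C>>CO[C@@H:3]1[C@H:2](C#N)[N:6](C)[CH2:9][C@H:8]1C`. The step drawn here, read from left to right, is a 1,3-dipolar cycloaddition of an azomethine ylide to an alkene.

Groups first. The ylide has N6 in the middle, formally positive and carrying a methyl group. One end of the ylide is C9, a methylene carbon with the formal negative charge, singly bonded to N6. The other end is C2, doubly bonded to N6, with one hydrogen and a cyano group. On the alkene, C3 has the methoxy group and C8 has a methyl group, each with one hydrogen as well, and the two carbons are joined by the double bond.

Now the bonds. Two bonds form: C2-C3 and C9-C8. C3-C8 drops to a single bond, and so does C2-N6. Note the pairing: the cyano-bearing end of the ylide goes to the methoxy-bearing alkene carbon, and the methylene end goes to the methyl-bearing one. The saddle point of this step is endo, with the methyl group on C8 as the reference group. New in the product is a five-membered ring containing N6, now a neutral amine nitrogen, with C2, C3 and C8 as its three stereocentres.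

In this class two molecules meet at the saddle point; its barriers here are measured from the separated molecules, at B3LYP-D3(BJ)/def2-SVP, gas phase, on that level's own geometries and harmonic frequencies. The zero-point energy is the vibrational energy left at absolute zero; the saddle point's share less the starting point's is added to the electronic barrier. In electronic energy the barrier is 2.0 kcal/mol, with zero-point energy 3.3 kcal/mol: this step's correction comes to +1.3 kcal/mol. 62 steps of the class are counted: their median correction is +1.6 kcal/mol, and four of five run from +1.2 kcal/mol to +1.8 kcal/mol; this step's correction lies inside that range. On a further step of the class add 1.6 kcal/mol to the electronic barrier and keep a margin of 0.4 kcal/mol: that held in at least four of five counted steps. This step's own sum, 3.6 kcal/mol, misses the computed 3.3 kcal/mol by 0.3 kcal/mol: inside the margin.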